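The forecaster could see the two structures, the bonds that change, the level and the medium, and it could see no number from the calculation. What does the drawing offer? The step is `C/[C:6]([CH3:4])=[CH:8]/[C:7](C)=[N:9]/c1ccccc1>>C[C:6](=[CH2:4])/[CH:8]=[C:7](/C)[NH:9]c1ccccc1`. The step drawn here, read from left to right, is a [1,5] sigmatropic shift of hydrogen from a methyl group, cis to the imine carbon and facing the lone pair of nitrogen, to the nitrogen of a 1-azadiene, giving a dienamine. H4 sits on C4, a methyl carbon attached to C6, and N9 carries the phenyl group at the other end of the chain. H4-C4 breaks and H4-N9 forms. Along the chain, C4-C6 rises to a double bond, C6-C8 drops to a single bond, C8-C7 rises to a double bond and C7-N9 drops to a single bond. Three questions open here: how high the climb is, where the hydrogen stands at its top, and how far the bonds have come by then.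

The forecaster reasoned that the hydrogen would have to pass between two ends set apart, out of a strong and unpolarized carbon-hydrogen bond. The nitrogen should help as the landing site through its lone pair and its electronegativity. The forecaster inferred a figure for the barrier from these two considerations. The forecaster judged that the two ends would lie close in energy, and that the transition state should therefore sit near the middle. The forecaster expected both partial bonds to be stretched beyond their equilibrium lengths. H4-C4 should be marginally the longer, since carbon bonds were thought to run longer than nitrogen bonds.

Now the height. A height needs its terms fixed: unless the sentence names something else, read every energy as electronic energy at ωB97M-V/def2-TZVP on geometries from B3LYP-D3(BJ)/def2-SVP in the gas phase and every barrier as measured from the minimum at the reactant end of the path. Does a continuum medium move it? The barrier, counted from the reactant at its lowest located minimum, moves by 0.6 kcal/mol on the way from the gas phase into the SMD (solvation model based on density) continuum model of acetonitrile, at B3LYP-D3(BJ)/def2-SVP, in electronic energy: the two values count as about the same. The barrier, counted from the reactant at its lowest located minimum, moves by 0.3 kcal/mol on the way from the gas phase into the SMD (solvation model based on density) continuum model of toluene, at B3LYP-D3(BJ)/def2-SVP, in electronic energy: the two values count as about the same. Does the choice of method move it? One set of structures, the saddle point and the minima on both sides as optimised at B3LYP-D3(BJ)/def2-SVP, gives a barrier in electronic energy above the minimum at the reactant end of the path in the gas phase of 24.7 kcal/mol at B3LYP-D3(BJ)/def2-SVP, 29.1 kcal/mol at B3LYP/6-31G(d), 28.1 kcal/mol at M06-2X/def2-TZVP, 26.2 kcal/mol at ωB97X-D/def2-SVP and 28.8 kcal/mol at ωB97M-V/def2-TZVP. The blind forecast of 32.0 kcal/mol for the barrier in electronic energy above the minimum at the reactant end of the path at ωB97M-V/def2-TZVP//B3LYP-D3(BJ)/def2-SVP in the gas phase proved 3.2 kcal/mol too high.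

Where, then, does the hydrogen stand? The top of the climb is a saddle point with a single imaginary frequency of 1761i cm-1. The bond that must break is the place to begin. The optimised structures have H4-C4 at 1.10 Å at the reactant end of the path and H4-C4 at 1.39 Å at the transition state. The forecast of 1.40 Å for H4-C4 proved 0.01 Å too long, which counts as a hit. On the nitrogen side, the calculation has H4-N9 at 1.02 Å at the product end of the path and H4-N9 at 1.31 Å at the transition state. The forecast of 1.34 Å for H4-N9 proved 0.03 Å too long, which counts as a hit.

Do the bonds pass through an intermediate stage on the way? Along the path the bonds change in one stage. How far have they come at the saddle point? Bond orders can answer that, once their kind is named: the charges are IAO charges and the bond orders are of Wiberg's kind, in the IAO basis, at B3LYP-D3(BJ)/def2-SVP. The carbon end of the chain has C4-C6 with a bond order of 1.32 at the transition state and C6-C8 with a bond order of 1.45. The nitrogen end of the chain has C8-C7 with a bond order of 1.31 and C7-N9 with a bond order of 1.47. At the hydrogen itself, the computed structure shows H4-C4 with a bond order of 0.45 and H4-N9 with a bond order of 0.44. H4-C4 stands at 53% of its change in bond order, and H4-N9 stands at 50% of its change in bond order. The two forming and breaking bonds have made 52% of their change in bond order on average. The blind forecast that the transition state would be central holds: the transition state is central.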